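In `CC(C)(C)OC[CH2:1][C:8](=O)[N:9]=[N+:6]=[N-:2]>>CC(C)(C)OC[CH2:1][N:9]=[C:8]=O.[N:6]#[N:2]`, the new bond is C1-N9, and the two bonds that break are C1-C8 and N9-N6. C1 is the methylene carbon attached to the carbonyl carbon C8 of the acyl azide; it ends on N9, the azide nitrogen bonded to C8. N9 parts from N6, and the pair N6 and N2 leaves as `[N:6]#[N:2]`. C8-N9 is drawn single on the left and double on the right, and N6-N2 is drawn double on the left and triple on the right. C8 keeps its oxygen, and the second methylene group and the tert-butyl ether end are carried unchanged into `CC(C)(C)OCCN=C=O`. As drawn, from left to right, this step is a Curtius rearrangement.

How high is the saddle point of this step above the reactant, how much energy separates the two sides, and how far do those numbers differ from one level of theory to another? The saddle point and the minima on both sides were optimised at B3LYP-D3(BJ)/def2-SVP in the gas phase, and each further level here is a single point on those structures. Energies are given in electronic energy at B3LYP-D3(BJ)/def2-SVP in the gas phase, unless something else is named, and a barrier is counted from the reactant at its lowest located minimum. The step faces a 36.1 kcal/mol barrier in electronic energy above the reactant at its lowest located minimum at B3LYP-D3(BJ)/def2-SVP in the gas phase. Between the two sides of the arrow, the calculation finds a reaction energy in electronic energy between the separate, relaxed molecules of the two sides at B3LYP-D3(BJ)/def2-SVP in the gas phase that comes to -45.3 kcal/mol.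

What do these two numbers become when the basis set alone is exchanged? The single points return a 31.3 kcal/mol barrier in electronic energy above the reactant at its lowest located minimum at B3LYP-D3(BJ)/6-31G(d)//B3LYP-D3(BJ)/def2-SVP in the gas phase. In electronic energy in the gas phase, the change from B3LYP-D3(BJ)/def2-SVP to B3LYP-D3(BJ)/6-31G(d)//B3LYP-D3(BJ)/def2-SVP lowers the barrier, counted from the reactant at its lowest located minimum, by 4.8 kcal/mol. For the two sides of the arrow, the same single points yield a reaction energy in electronic energy between the separate, relaxed molecules of the two sides at B3LYP-D3(BJ)/6-31G(d)//B3LYP-D3(BJ)/def2-SVP in the gas phase that comes to -46.6 kcal/mol.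

One level remains: it keeps that basis set and removes the dispersion term. What do the barrier and the reaction energy come to there? Its single points return a 31.4 kcal/mol barrier in electronic energy above the reactant at its lowest located minimum at B3LYP/6-31G(d)//B3LYP-D3(BJ)/def2-SVP in the gas phase. In electronic energy in the gas phase, the change from B3LYP-D3(BJ)/def2-SVP to B3LYP/6-31G(d)//B3LYP-D3(BJ)/def2-SVP lowers the barrier, counted from the reactant at its lowest located minimum, by 4.7 kcal/mol. For the two sides of the arrow, these single points yield a reaction energy in electronic energy between the separate, relaxed molecules of the two sides at B3LYP/6-31G(d)//B3LYP-D3(BJ)/def2-SVP in the gas phase that comes to -48.4 kcal/mol. Outside that comparison, ωB97M-V/def2-TZVP, which benchmarks usually find more accurate, gives this step a barrier of 27.6 kcal/mol and a reaction energy of -53.9 kcal/mol on the same geometries.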